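`F[C:2]1=[CH:8][C@H:3]2O[C@@H:4]1[CH:9]=[CH:7]2>>F[C:2]#[CH:8].o1[cH:3][cH:7][cH:9][cH:4]1`

`O=[N+]([O-])[C:2]1=[CH:8][C@H:3]2O[C@@H:4]1[CH:9]=[CH:7]2>>O=[N+]([O-])[C:2]#[CH:8].o1[cH:3][cH:7][cH:9][cH:4]1`

The two reactions shown share their class: either one, taken from left to right as drawn, is a retro-Diels-Alder loss of an alkyne from a 7-oxanorbornadiene to a furan.

A single group separates the two reactions: the fluoro member has a fluorine atom on C2 where the nitro member has a nitro group. On the left-hand side of each reaction stands one bicyclic molecule, in which an oxygen atom bridges C3 and C4 and the two carbon-carbon double bonds are C2-C8 and C7-C9. On the right-hand side of each stand two molecules: furan, which holds C3, C4, C7 and C9, and an alkyne, which holds C2 and C8. In both members, two bonds break, C3-C8 and C4-C2, and these two are gone from the right-hand side. As drawn, C3-C7 and C9-C4 each rise to a double bond, C7-C9 drops to a single bond, and C2-C8 rises to a triple bond. The changed group stands on C2 on both sides. On the left-hand side, C2 is an atom whose bond to C4 breaks, and C8, the neighbouring atom, loses its bond to C3. On the right-hand side, C2 is one end of the alkyne, and the furan is one and the same molecule for both members.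

Neither kind of energy has structures of its own: structures and harmonic frequencies are those of B3LYP-D3(BJ)/def2-SVP; lower means further towards the negative; at 1.0 kcal/mol or less apart, two reaction energies are too close to call; the level B3LYP-D3(BJ)/def2-SVP and the gas phase are common to the four reaction energies; for both members the reaction energy is taken between the separate, relaxed molecules of the two sides, right-hand side less left-hand side; the conditions behind a free energy are an ideal gas at 1 atm for each molecule, and 298.15 K; two product molecules have more free motion than the one reactant had, and only the free energy counts that gain of entropy. In electronic energy, 23.4 kcal/mol is computed as the reaction energy of the fluoro member, 28.7 kcal/mol as that of the nitro member; the fluoro member's reaction energy is the lower of the two, by 5.3 kcal/mol. For the reaction energy in free energy the calculation returns 8.7 kcal/mol for the fluoro member and 12.7 kcal/mol for the nitro member: a difference of 4.0 kcal/mol, and the fluoro member lies lower. The nitro member's reaction energy less the fluoro member's equals the energy of an exchange on paper, in which the nitro member's reaction runs forwards and the fluoro member's backwards. On going from electronic energy to free energy the reaction energy of the fluoro member shifts by -14.7 kcal/mol, the one of the nitro member by -16.0 kcal/mol; the difference between the two changes by 1.3 kcal/mol, from +5.3 kcal/mol to +4.0 kcal/mol. The count for this class covers 202 pairs built from 157 reactions: signs aside, the median is 15.3 kcal/mol for a reaction energy's shift and 0.3 kcal/mol for a difference's change, and 1.3 kcal/mol bounds the change in eight pairs out of ten; a lower member can be named in electronic energy in 108 pairs: in free energy the same member is lower in 94, the other in none, and the call is too close in 14; that count includes this pair. On a further pair from this class, the difference in electronic energy is kept as the estimate in free energy, with 1.3 kcal/mol either way covering eight cases out of ten; the ranking is kept in 94 of 108 ranked pairs; for a single reaction energy the median shift is 15.3 kcal/mol, two times the difference's 0.3 kcal/mol or more; the 1.3 kcal/mol reflects how the differences scatter, not how accurate the harmonic treatment is. This pair: a change of 1.3 kcal/mol in the difference, within the 1.3 kcal/mol that covers eight pairs in ten; and the fluoro member keeps the lower reaction energy from electronic energy to free energy.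

How often such an estimate holds was counted on some computed cases of the class; for further cases it may hold less often.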